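Notes on this step, drawing first: `o1[cH:5][cH:9][cH:2][cH:6]1.O=C(C(F)(F)F)[CH:1]=[CH2:7]>>O=C(C(F)(F)F)[C@@H:1]1[C@H:6]2O[C@H:5]([CH:9]=[CH:2]2)[CH2:7]1`. C1 carries the trifluoroacetyl group and C7 is a bare methylene end. On the other partner, C5 and C6 are the two ring carbons bonded to the ring oxygen, and C9 and C2 are the ring carbons next to them.

As drawn, from left to right, this step is a Diels-Alder reaction.

Two new bonds form, C5-C7 and C6-C1. C7-C1 drops to a single bond and C9-C2 rises to a double bond. The path here is the endo one, with the ketone carbonyl group s-cis to the C7-C1 double bond, and the reacting atoms form a ring of six at the transition state.

What to expect from the structures alone? The forecaster expected the trifluoromethyl group to draw electron density through the carbonyl and off the alkene. The forecaster reasoned that an electron-rich furan ring would be a good polar match for that electron-poor alkene, and that this would lower the barrier. The barrier was expected to stay modest for an activated alkene on furan. Losing the aromatic character of the furan ring was expected to cost a good deal, and the oxygen bridge should add to that cost. The forecaster expected a reaction clearly downhill in electronic energy, though much less so than for a simple diene.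

Convention for these notes: the level is ωB97M-V/def2-TZVP//B3LYP-D3(BJ)/def2-SVP in the gas phase, the energies are given in electronic energy and a barrier is counted from the separated molecules, unless something else is named.

Bare electronic energy first: the calculation finds a barrier of 12.6 kcal/mol in electronic energy above the separated molecules at ωB97M-V/def2-TZVP//B3LYP-D3(BJ)/def2-SVP in the gas phase. The blind forecast of 14.0 kcal/mol for the barrier in electronic energy above the separated molecules at ωB97M-V/def2-TZVP//B3LYP-D3(BJ)/def2-SVP in the gas phase was 1.4 kcal/mol too high, which counts as a hit.

Now the other kinds of energy for the same saddle point. With zero-point energy included, the step has a barrier of 14.1 kcal/mol in electronic energy with zero-point energy above the separated molecules at ωB97M-V/def2-TZVP//B3LYP-D3(BJ)/def2-SVP in the gas phase. The enthalpy of activation is the enthalpy difference between the saddle point and the starting point, which adds zero-point and thermal energy to the electronic difference. Enthalpy comes out as a barrier of 13.4 kcal/mol in enthalpy above the separated molecules at ωB97M-V/def2-TZVP//B3LYP-D3(BJ)/def2-SVP in the gas phase. The harmonic treatment of free energy brings a barrier of 26.8 kcal/mol in free energy (harmonic, 1 atm) above the separated molecules at ωB97M-V/def2-TZVP//B3LYP-D3(BJ)/def2-SVP in the gas phase. Handling the low modes after Grimme brings a barrier of 27.3 kcal/mol in free energy (low modes after Grimme, 1 atm) above the separated molecules at ωB97M-V/def2-TZVP//B3LYP-D3(BJ)/def2-SVP in the gas phase. Next comes the standard state, harmonic treatment first, with a barrier of 24.9 kcal/mol in free energy (harmonic, 1 M) above the separated molecules at ωB97M-V/def2-TZVP//B3LYP-D3(BJ)/def2-SVP in the gas phase. The Grimme treatment in that standard state leaves a barrier of 25.4 kcal/mol in free energy (low modes after Grimme, 1 M) above the separated molecules at ωB97M-V/def2-TZVP//B3LYP-D3(BJ)/def2-SVP in the gas phase.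

All of those count from the separated molecules. The two partners also form a complex, and the zero can sit there instead. Counted that way, the calculation has a barrier of 17.8 kcal/mol in electronic energy above the complex of the two partners at ωB97M-V/def2-TZVP//B3LYP-D3(BJ)/def2-SVP in the gas phase. The Grimme free energy from the same zero stands at a barrier of 20.6 kcal/mol in free energy (low modes after Grimme, 1 M) above the complex of the two partners at ωB97M-V/def2-TZVP//B3LYP-D3(BJ)/def2-SVP in the gas phase.

Where the step leads is the last question. The step ends with a reaction energy that comes to -14.1 kcal/mol in electronic energy between the separate, relaxed molecules of the two sides at ωB97M-V/def2-TZVP//B3LYP-D3(BJ)/def2-SVP in the gas phase. The path has a reaction energy that comes to -8.9 kcal/mol in electronic energy between the minima at the two ends of the path at ωB97M-V/def2-TZVP//B3LYP-D3(BJ)/def2-SVP in the gas phase. The geometry level has a reaction energy that comes to -3.0 kcal/mol in electronic energy between the minima at the two ends of the path at B3LYP-D3(BJ)/def2-SVP in the gas phase. The blind forecast of -16.0 kcal/mol for the reaction energy in electronic energy between the separate, relaxed molecules of the two sides at ωB97M-V/def2-TZVP//B3LYP-D3(BJ)/def2-SVP in the gas phase was 1.9 kcal/mol too low, which counts as a hit.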